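`O=[N+]([O-])c1cccc([C@H:4]([CH:9]=[CH2:7])[S:8][C:3]#[N:1])c1>>O=[N+]([O-])c1cccc(/[CH:4]=[CH:9]/[CH2:7][N:1]=[C:3]=[S:8])c1`

`C1CCC([C@@H:4]([CH:9]=[CH2:7])[S:8][C:3]#[N:1])C1>>C1CCC(/[CH:4]=[CH:9]/[CH2:7][N:1]=[C:3]=[S:8])C1`

Each of the two reactions drawn here, read from left to right, is a [3,3]-sigmatropic rearrangement of an allylic cyanate or thiocyanate to an isocyanate or isothiocyanate.

The single change between the two structures is the group on C4: the 3-nitrophenyl member bears a 3-nitrophenyl group on that carbon, and the cyclopentyl member bears a cyclopentyl group. In the 3-nitrophenyl member, C4 is bonded to a benzene ring, and the nitro group stands meta to that point of attachment. In the cyclopentyl member, C4 is bonded to one carbon of a saturated ring of five carbons. Each reactant is an allylic thiocyanate: C4 also carries one hydrogen, the sulfur S8 and a vinyl unit, in which C9 is double-bonded to the terminal methylene carbon C7. S8 is bonded to C3, the carbon of the cyano group, and C3 is triply bonded to N1. In both reactions N1-C7 forms and S8-C4 breaks. In the same step, C9-C7 drops to a single bond, C4-C9 rises to a double bond, C3-S8 rises to a double bond, and N1-C3 drops to a double bond. At the transition state, N1, C3, S8, C4, C9 and C7 form a ring. The varied group sits directly on C4, an atom that loses a bond. Each product is an allylic isothiocyanate: C7 carries N1, N1 is double-bonded to C3, C3 is double-bonded to S8, and the double bond between C4 and C9 is drawn trans.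

All barriers here are electronic energies from one level, B3LYP-D3(BJ)/def2-SVP; which barrier is the lower is said only for gaps over 1.0 kcal/mol; the geometries come from the gas phase for both media; both members' barriers are counted from the reactant at its lowest located minimum.

For the 3-nitrophenyl member the barrier in the gas phase is 12.7 kcal/mol, for the cyclopentyl member it is 16.3 kcal/mol: the two lie 3.6 kcal/mol apart, and the 3-nitrophenyl member has the lower barrier.

In a conductor-like polarizable continuum model of toluene the barrier is 12.0 kcal/mol for the 3-nitrophenyl member and 15.8 kcal/mol for the cyclopentyl member: the two lie 3.8 kcal/mol apart, and the 3-nitrophenyl member has the lower barrier.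

With the change of medium the 3-nitrophenyl member's barrier moves by -0.7 kcal/mol and the cyclopentyl member's by -0.5 kcal/mol; taken as the cyclopentyl member's barrier less the 3-nitrophenyl member's, the gap is +3.6 kcal/mol in the gas phase and +3.8 kcal/mol in the conductor-like model of toluene, a move of 0.2 kcal/mol.

Among 206 counted pairs that 148 reactions of the class form, barriers move by 0.6 kcal/mol in the median, gaps by 0.4 kcal/mol, each taken without its sign; in eight of ten pairs the gap moves by 1.1 kcal/mol at most; 141 of the pairs have a gap that is called in the gas phase: in the conductor-like model of toluene the order is kept in 137 of these, turned round in none and too close to call in 4; the count takes in this pair too.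

With a further pair of the class in view, the estimate of the gap in the conductor-like model of toluene is the gap in the gas phase, to within 1.1 kcal/mol in eight cases of ten; a barrier by itself moves by 0.6 kcal/mol in the median, more than a gap (0.4 kcal/mol) but less than twice as far; these numbers are on the change of medium alone, not on how true the continuum model is.

This pair's own move of the gap, 0.2 kcal/mol, lies within the 1.1 kcal/mol that covers eight cases of ten; and the order stands: the lower barrier is the 3-nitrophenyl member's in the gas phase and in the conductor-like model of toluene.

How often such an estimate holds was counted on some computed cases of the class; for further cases it may hold less often.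

With the geometries unchanged, a better level, ωB97M-V/def2-TZVP, gives gas-phase barriers of 22.9 kcal/mol for the 3-nitrophenyl member and 24.8 kcal/mol for the cyclopentyl member.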